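What comes to mind first on seeing `n1c(C[N:3]([C@@H]2CC[C@H](OCc3cc(cc(C(F)(F)F)c3)C(F)(F)F)[C@H]2c2ccccc2)CCC[CH2:5][Br:6])c[nH]c1O>>C(c1nc([nH]c1)O)[N+:3]1(CCC[CH2:5]1)[C@@H]1CC[C@H](OCc2cc(C(F)(F)F)cc(c2)C(F)(F)F)[C@H]1c1ccccc1.[Br-:6]`?

What happens here is a displacement of bromide by an amine of the same chain, which closes a ring.

The forecaster thought of charge before anything else. It reasoned that two neutral groups would give a cation and an anion. In the gas phase nothing would stabilise that separation, and the forecaster concluded that this would push the barrier up.

What else should bear on the height of the barrier? C5 should be open to backside attack as a primary carbon. The forecaster judged that the substituents on the nitrogen would exact some cost at quaternisation. The four-carbon tether was thought to be favourable, with a five-membered ring closing and no separate meeting of two partners needed. Three alkyl substituents should make the nitrogen a better donor than ammonia, and a large polarisable molecule should absorb the developing charge. The hydroxyl group and the ring nitrogen-hydrogen group of the imidazole unit might also reach the departing bromide and help it. The forecaster weighed these effects and fixed a single figure for the barrier.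

What should the transition state look like? The forecaster pictured it as late and ion-pair-like, held together by electrostatics. C5-Br6 should be stretched well beyond its normal length. N3-C5 should be longer than its final value.

How large is the barrier?

OrbMol v2 (a neural network potential) yielded both geometries and energies.

Values are gas-phase electronic energy, counted from the minimum on the reactant side.

The climb comes out as a barrier of 27.3 kcal/mol. The blind guess of 23.0 kcal/mol for the barrier proved 4.3 kcal/mol too low. A single starting conformer lies behind the barrier.

What of the products? The products carry a reaction energy that comes to 6.8 kcal/mol between the two end minima, the products staying together as an ion pair.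

How far have the two bonds changed at the saddle point? The Wiberg bond orders come from GFN2-xTB.

Take the new bond between N3 and C5. The computed structure shows N3-C5 with a bond order of 0.30 at the saddle. Its computed geometry gives N3-C5 measuring 2.11 Å in the transition state, beside N3-C5 at 1.54 Å in the path's last minimum. The blind forecast of 2.10 Å for N3-C5 in the transition state turned out 0.01 Å too short.

Now the bond to bromine, C5-Br6, which breaks. The computation returns C5-Br6 with a bond order of 0.55. Both bond orders put the saddle earlier than the late one that the forecaster pictured. Computed distances are a C5-Br6 distance of 1.96 Å at the reactant end and a C5-Br6 distance of 2.53 Å in the transition state. The forecast of 2.60 Å for C5-Br6 lay 0.07 Å too long. The potential approximates ωB97M-V with def2-TZVPD. The uphill reaction energy belongs to the gas phase. A polar solvent stabilises the ammonium and bromide ions, and there such a ring closure runs downhill.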